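On seeing the structures, the forecaster thought of an alkyl shift. The reactant is `CC(C#CN)CN` and the product is `C/C=C(\[C-]=[NH2+])CN`; with labels on the reacting atoms the step is `C[CH:4]([C:3]#[C:2][NH2:7])[CH2:8]N>>C/[CH:4]=[C:3](\[C-:2]=[NH2+:7])[CH2:8]N`. What can be read off the drawing is plain enough. C8 is the methylene carbon that bears an amino group. In the reactant it is attached to C4, the saturated carbon that also carries a methyl group and a hydrogen. C3 is the alkyne carbon next to C4, C2 is its partner in the triple bond, and N7 is the amino nitrogen on C2. In the product C8 is attached to C3. So C4-C8 breaks and C8-C3 forms, and the product is drawn with a negative formal charge on C2 and a positive one on N7.

The forecaster pictured the migrating carbon bridging its old and its new partner in a three-membered arrangement. It reasoned that nothing in the reactant should make such a passage easy. The amino group on the migrating carbon was thought to lend only weak support to the bridge, and the methyl group was thought to help the new double bond only weakly. The forecaster argued that a neutral molecule would here have to turn into a species with separated charges, and that this should cost energy. From that cost the forecaster inferred that the transition state should lie close to the product. The breaking bond was expected to be stretched beyond its ordinary length, while the forming bond was expected to be the closer of the two to completion. For a neutral alkyl shift with neither an ionic nor a radical push the forecaster expected a demanding climb, and it reasoned that the unfavourable product should add to it.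

What has to be known before any of this can be weighed? The geometry of the saddle point comes to mind at once, and within it the distance from the migrating carbon to its new partner. The optimised structure has C8-C3 at 1.94 Å at the transition state, to be set beside C8-C3 at 1.52 Å at the product end of the path. On this distance, the blind forecast of 1.95 Å for C8-C3 at the transition state was 0.01 Å too long, which counts as a hit.

How far has the migrating carbon moved from its old partner? The path begins with C4-C8 at 1.56 Å at the reactant end of the path, and the saddle point shows C4-C8 at 2.20 Å at the transition state. The forecast of 2.15 Å for C4-C8 was 0.05 Å too short, which counts as a hit.

Distances alone say nothing on how much bonding remains, and for that a convention is needed: by bond order is meant the Wiberg bond order in the IAO basis, by charge the IAO charge. In the three-membered ring of C4, C3 and C8 the calculation finds a C8-C3 bond order of 0.43 at the transition state and a C4-C8 bond order of 0.35. What of the bonds that only change their order? Within the ring there is a C4-C3 bond order of 1.32. Outside it, along the chain toward nitrogen, come a C3-C2 bond order of 1.88 and an N7-C2 bond order of 1.33. Does the route pause anywhere between the two minima? According to the computed path, the path has a single stage.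

Where along the way does the saddle point then stand? Counted bond by bond, C8-C3 stands at 43% of its change in bond order at the transition state, and C4-C8 stands at 64% of its change in bond order. By this measure, the guess that the forming bond would be the closer of the two to completion does not hold. For the pair, on average the two forming and breaking bonds stand at 53% of their change in bond order. As to its place on the path, the blind forecast that the transition state would be late does not hold: this is a central transition state.

The energies remain, and they need their own convention: unless something else is named, an energy here is an electronic energy at B3LYP-D3(BJ)/def2-SVP in the gas phase, and a barrier is counted from the minimum at the reactant end of the path. What does the product cost? The two ends of the path are separated by a reaction energy of 12.9 kcal/mol in electronic energy between the minima at the two ends of the path at B3LYP-D3(BJ)/def2-SVP in the gas phase. How high is the pass between them? The shift of C8 has to cross a barrier of 67.8 kcal/mol in electronic energy above the minimum at the reactant end of the path at B3LYP-D3(BJ)/def2-SVP in the gas phase. For this height, the blind forecast of 62.0 kcal/mol for the barrier in electronic energy above the minimum at the reactant end of the path at B3LYP-D3(BJ)/def2-SVP in the gas phase was 5.8 kcal/mol too low.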